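I start with what is drawn. Two ketenes, `[O:7]=[C:5]=[CH:2][C:4](=[O:9])c1cccc([N+](=O)[O-])c1` and `[O:7]=[C:5]=[CH:2][C:4](=[O:9])Oc1ccccc1`, each meet cyclobutanone, `[O:10]=[C:6]1CCC1`. The chain O9, C4, C2, C5 is common to both. The group on C4 is the one change: a 3-nitrophenyl ring in one member, a phenoxy group in the other. Two new bonds are drawn, O9-C6 and C5-O10. C6 is the carbonyl carbon of cyclobutanone, and O10 is its oxygen. C4-C2 gains double-bond character, and O9-C4, C2-C5 and C6-O10 each drop to a single bond. So C4 makes no new bond itself. Its group sits on an atom next to O9, which does make one, and two bonds away from C5.

What should that group do? The forecaster reasoned that the 3-nitrophenyl ring would pull density out of the diene and make C5 a better electrophile. The forecaster judged that the cost at O9 would be minor. The forecaster expected the phenoxy oxygen to donate into the carbonyl and dampen C5. It reasoned that the ester would also leave the starting ketene more stabilized. The forecaster concluded that the 3-nitrophenyl member would have the lower barrier. It also guessed the size of the gap between the two.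

Barriers are counted from the separated molecules; unless something else is named they are given in electronic energy, in the gas phase, at ωB97M-V/def2-TZVP//B3LYP-D3(BJ)/def2-SVP. The blind forecast that the 3-nitrophenyl member would have the lower barrier holds: the barrier in electronic energy above the separated molecules at ωB97M-V/def2-TZVP//B3LYP-D3(BJ)/def2-SVP in the gas phase for the phenoxy member, 3.6 kcal/mol, is higher than that for the 3-nitrophenyl member, 2.4 kcal/mol. For the size of the gap, the blind forecast of 2.0 kcal/mol for the gap by which the 3-nitrophenyl member would lie below the other, both barriers taken in electronic energy above the separated molecules at ωB97M-V/def2-TZVP//B3LYP-D3(BJ)/def2-SVP in the gas phase, came out 0.8 kcal/mol too large, which counts as a hit. From one member to the other, the barrier in electronic energy above the separated molecules at ωB97M-V/def2-TZVP//B3LYP-D3(BJ)/def2-SVP in the gas phase of the phenoxy member lies 1.2 kcal/mol above that of the 3-nitrophenyl member.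

Now I go to the transition states. The bond orders are of Wiberg's kind, in the IAO basis, at B3LYP-D3(BJ)/def2-SVP. The group on C4 stands next to O9. The bond to ask about now is O9-C6. O9-C6 at the transition state of the phenoxy member, 2.14 Å, is shorter than that bond at the transition state of the 3-nitrophenyl member, 2.27 Å. The share of its change in bond order that O9-C6 has made at the transition state of the 3-nitrophenyl member, 13%, is smaller than that at the transition state of the phenoxy member, 21%.

C2 stands between C4 and C5. Next I take C5-O10. C5-O10 at the transition state of the phenoxy member, 1.76 Å, is shorter than that bond at the transition state of the 3-nitrophenyl member, 1.90 Å. The share of its change in bond order that C5-O10 has made at the transition state of the phenoxy member, 47%, is larger than that at the transition state of the 3-nitrophenyl member, 33%.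

Within each member I compare the two new bonds. At the transition state of the 3-nitrophenyl member, C5-O10 is further along than O9-C6, and at the transition state of the phenoxy member, O9-C6 is less advanced than C5-O10. The transition state is early in both members.

Where does each step end? The reaction energy in electronic energy between the separate, relaxed molecules of the two sides at ωB97M-V/def2-TZVP//B3LYP-D3(BJ)/def2-SVP in the gas phase for the phenoxy member, -18.4 kcal/mol, is higher than that for the 3-nitrophenyl member, -29.0 kcal/mol.

A second pair of barriers remains. The barrier in electronic energy above the separated molecules at B3LYP-D3(BJ)/def2-SVP in the gas phase for the phenoxy member, -0.5 kcal/mol, is higher than that for the 3-nitrophenyl member, -2.8 kcal/mol.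

Does the C5-O10 distance at the transition state go along with the barrier here?

In this pair the lower barrier in electronic energy above the separated molecules at ωB97M-V/def2-TZVP//B3LYP-D3(BJ)/def2-SVP in the gas phase goes with the longer C5-O10 distance at the transition state.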